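`O=C(C(F)(F)F)[C:2]1=[CH:3][CH:7]=[CH:6][CH2:4][S:10](=O)(=O)[CH2:9]1`

In the reactant the sulfonyl sulfur S10, with its two oxygens, stands between two methylene carbons, C4 and C9, in a ring of seven atoms: six carbons and the sulfur. C9 is bonded to C2, and C2 carries a trifluoroacetyl group through its carbonyl carbon. C4 is bonded to C6, a ring carbon with one hydrogen. The step as drawn is `O=C(C(F)(F)F)[C:2]1=[CH:3][CH:7]=[CH:6][CH2:4][S:10](=O)(=O)[CH2:9]1>>O=C(C(F)(F)F)[C:2](/[CH:3]=[CH:7]\[CH:6]=[CH2:4])=[CH2:9].O=[S:10]=O`. As drawn, from left to right, this step is a cheletropic loss of sulfur dioxide from a 2,7-dihydrothiepine 1,1-dioxide to a hexa-1,3,5-triene whose middle double bond is cis along the chain.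

The ring carbons C3 and C7 also bear one hydrogen each, and C2 bears none. The ring holds two carbon-carbon double bonds, C3-C2 and C6-C7, with the single bond C7-C3 between them. The carbonyl carbon of the trifluoroacetyl group is attached directly to C2, one end of the first of these double bonds, and three fluorines sit on the carbon beyond it.

Two bonds break, C4-S10 and C9-S10, and the sulfur departs with both oxygens as sulfur dioxide. In the carbon framework, C3-C2 drops to a single bond, C6-C7 drops to a single bond, C2-C9 rises to a double bond, C7-C3 rises to a double bond and C4-C6 rises to a double bond. C4 and C9 now end an open chain of six carbons as methylene termini, C2 holds the trifluoroacetyl group on its new double bond to C9, and S10 bears its two oxygens alone.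

Counted from the reactant at its lowest located minimum: electronic energies, gas phase, geometries from B3LYP-D3(BJ)/def2-SVP throughout. From B3LYP/def2-SVP to B3LYP-D3(BJ)/def2-SVP this step's barrier goes from 20.5 kcal/mol to 22.1 kcal/mol: by +1.6 kcal/mol. The class's own record, 109 steps computed alike: a median move of +1.6 kcal/mol, eight of ten from +0.8 kcal/mol to +1.8 kcal/mol: this step lies inside that span. What carries over to a next step computed alike is the barrier at B3LYP/def2-SVP plus the class's median, with an allowance of 0.8 kcal/mol, as an estimate of the barrier at B3LYP-D3(BJ)/def2-SVP: of the steps counted, eight of ten or more bear that out. Left as it stands, this step's 20.5 kcal/mol at B3LYP/def2-SVP lies 1.6 kcal/mol from its barrier at B3LYP-D3(BJ)/def2-SVP; adding the median gives 22.1 kcal/mol and leaves 0.0 kcal/mol: within the allowance. This step is itself among the 109 steps counted. This step's barrier is better taken from ωB97M-V/def2-TZVP, which on the same geometries gives 38.1 kcal/mol.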